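The forecaster reasoned that the hydroxyl oxygen would have to bridge the two ends of the three-carbon unit at the transition state. It reasoned that one carbon-oxygen bond would be partly broken there and that the other would be partly formed. A bridging arrangement over so short a span was expected to be electronically unfavourable, and the barrier was expected to exceed that of ordinary pericyclic steps. The forecaster thought that the two methyl groups on the carbinol carbon would stabilise positive charge as the oxygen departs. It reasoned that the oxygen would carry negative charge and that the carbon fragment would carry the positive counterpart. This polar character was expected to bring the barrier down somewhat, and it was expected to leave the oxygen weakly tied to both carbons. Both carbon-oxygen distances should therefore be long, in the forecaster's view. The breaking bond was expected to be the longer of the two, because the forecaster thought the tertiary carbon would release the oxygen most easily. The two distances were expected to be nearly balanced, and the transition state was expected to be central.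

The drawn structures set the frame for the calculation. The reactant is `C[C:2](C)([C:7]#[CH:1])[OH:9]`, in which C2 bears two methyl groups, the hydroxyl oxygen O9 and the alkyne carbon C7. The product is `C[C:2](C)=[C:7]=[CH:1][OH:9]`, in which O9 sits on the terminal carbon C1. Between the two pictures C2-O9 breaks and O9-C1 forms. C2-C7 rises to a double bond, and C7-C1 drops from a triple bond to a double bond. The reacting atoms C2, C7, C1 and O9 form a ring of four atoms at the saddle point.

The RGD1 data set reports no path followed from this saddle point at a DFT level; it assigned the saddle point to this reaction with a trained classifier. The saddle point and the energies are the set's: electronic energies at B3LYP-D3/TZVP in the gas phase, each side as the set optimised it. Ours, at B3LYP-D3(BJ)/def2-SVP on the set's geometries, are the bond orders (Wiberg, IAO basis) and the IAO charges. The direction told here is the opposite of the one that the set lists, and the barrier at the set's level is counted from the set's own energies of the saddle point and of the side told here as the reactant.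

The geometry of the ring comes next. The optimised saddle point has C2-O9 measuring 1.81 Å at the transition state. For this breaking bond, the forecast of 2.02 Å for C2-O9 came out 0.21 Å too long. On the other side of the oxygen the structure shows O9-C1 measuring 1.80 Å. The forecast of 1.95 Å for O9-C1 came out 0.15 Å too long, which counts as a hit.

The bond orders describe the same picture in electronic terms. The oxygen keeps a bond order of 0.55 for C2-O9 and a bond order of 0.52 for O9-C1. The carbon skeleton shows a bond order of 1.15 for C2-C7 and a bond order of 2.18 for C7-C1. Expressed as shares of the change between reactant and product, C2-O9 has made 43% of its change in bond order, and O9-C1 has made 50% of its change in bond order. As to the average, the two forming and breaking bonds have made 46% of their change in bond order on average. On the position of the saddle point, the blind forecast that the transition state would be central holds: this is a central transition state.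

The energies close the account. The two sides differ by a reaction energy that comes to -5.4 kcal/mol. The way back meets a 67.1 kcal/mol reverse barrier above the product. In the forward direction the calculation gives a barrier of 61.7 kcal/mol above the reactant. Concerning this height, the blind forecast of 52.0 kcal/mol for the barrier came out 9.7 kcal/mol too low.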